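`CC(=O)[CH:4]=[N+:1]=[N-:8].O=C(C(F)(F)F)[C:3]1=[CH:5]CCC1`

The ring in which the bonds change is made up, at the saddle point, of five reacting atoms: C4, N1 and N8 of one molecule, C3 and C5 of the other, in the step `CC(=O)[CH:4]=[N+:1]=[N-:8].O=C(C(F)(F)F)[C:3]1=[CH:5]CCC1>>CC(=O)[C@@H:4]1[N:1]=[N:8][C@@H:5]2CCC[C@:3]12C(=O)C(F)(F)F`.

The step drawn here, read from left to right, is a 1,3-dipolar cycloaddition of a diazo compound to an alkene.

The diazo compound `CC(=O)[CH:4]=[N+:1]=[N-:8]` offers a chain of three atoms, C4, N1 and N8, with a formal positive charge on N1 and a formal negative charge on N8. C4 carries one hydrogen and an acetyl group. In the alkene `O=C([C:3]1=[CH:5]CCC1)C(F)(F)F`, a carbon ring of five members holds the double bond C3-C5. C3 bears a trifluoroacetyl group, and C5 bears one hydrogen.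

The product side shows what must change. C4-C3 forms, and N8-C5 forms. C4-N1 drops to a single bond, and C3-C5 drops to a single bond. The formal charges on N1 and N8 are gone from the drawn product, where a double bond joins these two nitrogens. C3 then has four carbon neighbours, and the carbon ring of the alkene remains intact.

The saddle point and the minima on both sides were optimised at B3LYP-D3(BJ)/def2-SVP, and each other level is a single point on those geometries. How high is the barrier at each level? What is the energy of the whole step? By how much does each single-point barrier differ from the barrier at the level that supplied the structures?

Here the level is B3LYP-D3(BJ)/def2-SVP in the gas phase, energies are told in electronic energy and a barrier is measured from the separated molecules, save where something else is named. For the saddle point as optimised, the calculation arrives at a 9.1 kcal/mol barrier at B3LYP-D3(BJ)/def2-SVP in the gas phase, in electronic energy, above the separated molecules. A single point on the same structures yields a 16.8 kcal/mol barrier at M06-2X/def2-TZVP//B3LYP-D3(BJ)/def2-SVP in the gas phase, in electronic energy, above the separated molecules. The remaining single point gives a 15.0 kcal/mol barrier at ωB97M-V/def2-TZVP//B3LYP-D3(BJ)/def2-SVP in the gas phase, in electronic energy, above the separated molecules.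

Now the two ends of the path, with the product set against the reactants. The level of the geometries returns a reaction energy of -22.0 kcal/mol at B3LYP-D3(BJ)/def2-SVP in the gas phase, in electronic energy, between the separate, relaxed molecules of the two sides. The calculation continues with a reaction energy of -21.6 kcal/mol at M06-2X/def2-TZVP//B3LYP-D3(BJ)/def2-SVP in the gas phase, in electronic energy, between the separate, relaxed molecules of the two sides. The last entry for this step is a reaction energy of -26.5 kcal/mol at ωB97M-V/def2-TZVP//B3LYP-D3(BJ)/def2-SVP in the gas phase, in electronic energy, between the separate, relaxed molecules of the two sides.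

What remains is the size of the difference between levels for the barrier alone, with the single points taken in the same order. With B3LYP-D3(BJ)/def2-SVP as the reference, M06-2X/def2-TZVP//B3LYP-D3(BJ)/def2-SVP gives a barrier, counted from the separated molecules, that is 7.7 kcal/mol higher, in electronic energy in the gas phase. For the remaining single point, with B3LYP-D3(BJ)/def2-SVP as the reference, ωB97M-V/def2-TZVP//B3LYP-D3(BJ)/def2-SVP gives a barrier, counted from the separated molecules, that is 5.9 kcal/mol higher, in electronic energy in the gas phase.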